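`CC(C)(C)[C:9]#[N+:5][N-:3]C.CO[C:7]#[CH:2]`

A ring of five reacting atoms, C9, N5, N3, C7 and C2, stands at the saddle point of the step `CC(C)(C)[C:9]#[N+:5][N-:3]C.CO[C:7]#[CH:2]>>CO[c:7]1[n:3](C)[n:5][c:9](C(C)(C)C)[cH:2]1`. As drawn, from left to right, this step is a 1,3-dipolar cycloaddition of a nitrile imine to an alkyne. On the left, C9 carries the tert-butyl group and is drawn with a triple bond to N5, which bears the formal positive charge; its neighbour N3 bears the formal negative charge and a methyl group. In the second molecule, C7 carries the methoxy group and C2 carries a hydrogen, with a triple bond between them. Two bonds must form: C9-C2 and N3-C7. On the right, both stand in the five-membered ring of the drawn product, with the methoxy group on C7, the methyl group on N3 and the tert-butyl group on C9, and with C2 as the one ring carbon that carries a hydrogen. C9-N5 and C2-C7, drawn triple on the left, are ring bonds of that product.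

The saddle point and the minima on both sides were optimised at B3LYP-D3(BJ)/def2-SVP. Every other level below is a single point on those geometries. How high is the barrier to this ring closure at the level of the geometries? What does going to each other level do to that number, and what reaction energy belongs to each level? Unless the sentence names something else, read every energy as electronic energy at B3LYP-D3(BJ)/def2-SVP in the gas phase and every barrier as measured from the separated molecules.

The single points are taken one functional after another, and for the last functional one basis set after the other. For the level that opens the series, in electronic energy in the gas phase, the change from B3LYP-D3(BJ)/def2-SVP to M06-2X/6-31G(d)//B3LYP-D3(BJ)/def2-SVP raises the barrier, counted from the separated molecules, by 1.8 kcal/mol. The next level keeps the basis set of the optimisation, and here in electronic energy in the gas phase, the change from B3LYP-D3(BJ)/def2-SVP to PBE0-D3(BJ)/def2-SVP//B3LYP-D3(BJ)/def2-SVP moves the barrier, counted from the separated molecules, by 0.2 kcal/mol: the two values count as about the same. The last two levels share a functional and differ in basis set. With the first of them, in electronic energy in the gas phase, the change from B3LYP-D3(BJ)/def2-SVP to ωB97X-D/6-311+G(d,p)//B3LYP-D3(BJ)/def2-SVP raises the barrier, counted from the separated molecules, by 4.1 kcal/mol. With the second, in electronic energy in the gas phase, the change from B3LYP-D3(BJ)/def2-SVP to ωB97X-D/def2-TZVP//B3LYP-D3(BJ)/def2-SVP raises the barrier, counted from the separated molecules, by 5.6 kcal/mol.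

Now the barriers themselves, in the same order, starting from the level of the geometries. The saddle point has a barrier that comes to 2.9 kcal/mol above the separated molecules, in electronic energy at B3LYP-D3(BJ)/def2-SVP in the gas phase. The first single point returns a barrier that comes to 4.7 kcal/mol above the separated molecules, in electronic energy at M06-2X/6-31G(d)//B3LYP-D3(BJ)/def2-SVP in the gas phase. The second yields a barrier that comes to 2.7 kcal/mol above the separated molecules, in electronic energy at PBE0-D3(BJ)/def2-SVP//B3LYP-D3(BJ)/def2-SVP in the gas phase. The third brings a barrier that comes to 7.0 kcal/mol above the separated molecules, in electronic energy at ωB97X-D/6-311+G(d,p)//B3LYP-D3(BJ)/def2-SVP in the gas phase. The fourth gives a barrier that comes to 8.5 kcal/mol above the separated molecules, in electronic energy at ωB97X-D/def2-TZVP//B3LYP-D3(BJ)/def2-SVP in the gas phase.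

The two ends of the step remain, taken in that order once more. The drawn step carries a -119.7 kcal/mol reaction energy between the separate, relaxed molecules of the two sides, in electronic energy at B3LYP-D3(BJ)/def2-SVP in the gas phase. The series of single points opens with a -125.9 kcal/mol reaction energy between the separate, relaxed molecules of the two sides, in electronic energy at M06-2X/6-31G(d)//B3LYP-D3(BJ)/def2-SVP in the gas phase. Next comes a -130.8 kcal/mol reaction energy between the separate, relaxed molecules of the two sides, in electronic energy at PBE0-D3(BJ)/def2-SVP//B3LYP-D3(BJ)/def2-SVP in the gas phase. The third entry is a -121.4 kcal/mol reaction energy between the separate, relaxed molecules of the two sides, in electronic energy at ωB97X-D/6-311+G(d,p)//B3LYP-D3(BJ)/def2-SVP in the gas phase. The fourth closes the series with a -120.2 kcal/mol reaction energy between the separate, relaxed molecules of the two sides, in electronic energy at ωB97X-D/def2-TZVP//B3LYP-D3(BJ)/def2-SVP in the gas phase.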